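Notes to self: groups on the reacting atoms, read off the drawing, before any energy. In `C[Si](C)(C)[c:8]1c(=O)o[cH:7][cH:3][cH:2]1`, C8 carries the trimethylsilyl group and is bonded to the ring carbonyl carbon. At the other end of the reacting stretch, C7 carries a hydrogen and is bonded to the ring oxygen. In `Br[C:6]#[CH:1]`, C6 carries the bromine and C1 carries a hydrogen. The whole reaction as drawn is `C[Si](C)(C)[c:8]1c(=O)o[cH:7][cH:3][cH:2]1.Br[C:6]#[CH:1]>>C[Si](C)(C)[C@@:8]12C(=O)O[C@@H:7]([CH:3]=[CH:2]1)[CH:1]=[C:6]2Br`.

As drawn, from left to right, this step is a Diels-Alder reaction of a 2-pyrone with an alkyne.

Now the bookkeeping from the drawing. Two bonds form, C8-C6 and C7-C1, joining the bromine-bearing carbon to the silyl-bearing carbon and the hydrogen-bearing alkyne carbon to the carbon beside the ring oxygen. C8-C2 drops to a single bond. C3-C7 drops to a single bond. C2-C3 rises to a double bond. C6-C1 goes from triple to double as drawn. In the product, the bromine is still on C6, the silyl group is still on C8, and the carbonyl carbon and ring oxygen form a bridge between C8 and C7.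

What I want pinned down is what "the barrier" of this step means. How high is it? What becomes of that number when the energy method changes and the structures stay put? And how far does a continuum medium move it?

The level is ωB97M-V/def2-TZVP//B3LYP-D3(BJ)/def2-SVP in the gas phase and the energies are given in electronic energy, unless something else is named; a barrier is counted from the separated molecules.

For this saddle point, the calculation finds a barrier in electronic energy above the separated molecules at ωB97M-V/def2-TZVP//B3LYP-D3(BJ)/def2-SVP in the gas phase that comes to 26.4 kcal/mol.

Next, the same saddle point across the energy methods. Keeping the structures of the saddle point and of the minima on both sides as B3LYP-D3(BJ)/def2-SVP gave them, the barrier in electronic energy above the separated molecules in the gas phase is 20.3 kcal/mol at B3LYP-D3(BJ)/def2-SVP, 27.3 kcal/mol at M06-2X/def2-TZVP, 25.6 kcal/mol at ωB97X-D/def2-SVP and 26.4 kcal/mol at ωB97M-V/def2-TZVP.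

Two of those entries are also worth writing down as differences from the starting method. Set against B3LYP-D3(BJ)/def2-SVP, M06-2X/def2-TZVP//B3LYP-D3(BJ)/def2-SVP raises the barrier, counted from the separated molecules, by 7.0 kcal/mol, both in electronic energy in the gas phase. Set against B3LYP-D3(BJ)/def2-SVP, ωB97X-D/def2-SVP//B3LYP-D3(BJ)/def2-SVP raises the barrier, counted from the separated molecules, by 5.3 kcal/mol, both in electronic energy in the gas phase.

One last item on the barrier remains.

With acetonitrile, going from the gas phase to a conductor-like polarizable continuum model of acetonitrile at B3LYP-D3(BJ)/def2-SVP, in electronic energy, moves the barrier, counted from the separated molecules, by 0.3 kcal/mol, which counts as about the same. Staying with acetonitrile, going from the gas phase to the SMD (solvation model based on density) continuum model of acetonitrile at B3LYP-D3(BJ)/def2-SVP, in electronic energy, moves the barrier, counted from the separated molecules, by 0.5 kcal/mol, which counts as about the same. Turning to toluene, going from the gas phase to a conductor-like polarizable continuum model of toluene at B3LYP-D3(BJ)/def2-SVP, in electronic energy, moves the barrier, counted from the separated molecules, by 0.2 kcal/mol, which counts as about the same. Still with toluene, going from the gas phase to the SMD (solvation model based on density) continuum model of toluene at B3LYP-D3(BJ)/def2-SVP, in electronic energy, moves the barrier, counted from the separated molecules, by 0.0 kcal/mol, which counts as about the same.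

That leaves where the step leads.

The step ends with a reaction energy in electronic energy between the minima at the two ends of the path at ωB97M-V/def2-TZVP//B3LYP-D3(BJ)/def2-SVP in the gas phase that comes to -35.6 kcal/mol. The path also shows a reaction energy in electronic energy between the minima at the two ends of the path at B3LYP-D3(BJ)/def2-SVP in the gas phase that comes to -32.7 kcal/mol.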